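The question is which of the two regioisomeric Diels-Alder paths open to this diene and this alkyne has the lower barrier, and how their transition states differ.

The diene `C[Si](C)(C)C/[CH:5]=[CH:8]/[CH:9]=[CH2:4]` carries a trimethylsilylmethyl group on its terminal carbon C5, and its other terminus, C4, is a bare methylene end. C8 and C9 stand between them. The alkyne `N#C[C:7]#[CH:3]` has a cyano group on C7 and a hydrogen on C3.

Each diene terminus can bond to either alkyne carbon, and this gives the fork. On the ortho path, drawn as `C[Si](C)(C)C/[CH:5]=[CH:8]/[CH:9]=[CH2:4].N#C[C:7]#[CH:3]>>C[Si](C)(C)C[C@@H:5]1[CH:8]=[CH:9][CH2:4][CH:3]=[C:7]1C#N`, C4-C3 and C5-C7 form. The product `C[Si](C)(C)C[C@@H:5]1[CH:8]=[CH:9][CH2:4][CH:3]=[C:7]1C#N` has the cyano-bearing carbon C7 bonded to C5, the carbon with the silylmethyl group. On the meta path C4-C7 and C5-C3 form. The product `C[Si](C)(C)C[C@@H:5]1[CH:8]=[CH:9][CH2:4][C:7](C#N)=[CH:3]1` has C7 bonded to C4 and the hydrogen-bearing C3 bonded to C5. On both paths C9-C8 rises to a double bond, while C4-C9 and C8-C5 drop to single bonds and C3-C7 drops from a triple to a double bond. Each product holds a six-membered ring.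

The forecaster reasoned that the silylmethyl group would raise the frontier orbital of the diene and push the largest occupied-orbital coefficient onto C4. It expected the cyano group to leave the largest empty-orbital coefficient on C3. The forecaster reasoned that this orbital match would pair C4 with C3 and leave C5 to close onto C7. The forecaster judged that the slim cyano group would add only a small penalty beside the silylmethyl group. The forecaster expected that the ortho transition state would lie below the meta one, and it guessed a figure for the gap between them.

Unless something else is named, an energy here is an electronic energy at ωB97M-V/def2-TZVP on geometries from B3LYP-D3(BJ)/def2-SVP in the gas phase and a barrier is counted from the separated molecules. The blind forecast that the ortho path would have the lower barrier holds: the barrier in electronic energy above the separated molecules at ωB97M-V/def2-TZVP//B3LYP-D3(BJ)/def2-SVP in the gas phase on the meta path, 18.2 kcal/mol, is higher than that on the ortho path, 17.1 kcal/mol. On the size of that gap, the blind forecast of 1.5 kcal/mol for the gap by which the ortho path would lie below the other, both barriers taken in electronic energy above the separated molecules at ωB97M-V/def2-TZVP//B3LYP-D3(BJ)/def2-SVP in the gas phase, came out 0.4 kcal/mol too large, which counts as a hit.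

Now the geometry of the two saddle points. Bond orders are Wiberg bond orders in the IAO basis and charges are IAO charges, at B3LYP-D3(BJ)/def2-SVP. Following the bonds that form, the calculation finds lengths of 2.05 Å for C4-C3 and 2.76 Å for C5-C7 at the ortho transition state. Of this pair, C4-C3 is further along than C5-C7 at the ortho transition state. For the rival path, the optimised structure has lengths of 2.43 Å for C4-C7 and 2.16 Å for C5-C3 at the meta transition state. As to the position along the path, the transition state is early in both paths.

The alkyne carbons come next. The ortho structure shows a charge of -0.13 e on C3 at the ortho transition state and a charge of -0.11 e on C7. The meta structure shows a charge of -0.15 e on C3 at the meta transition state and a charge of -0.09 e on C7. For the diene termini, the two paths are about the same in the charge on C4 and the charge on C5, all at the transition state.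

The answer to the question can now be stated: the ortho path is favoured over the meta path, of the paths computed, and the barrier in electronic energy above the separated molecules at ωB97M-V/def2-TZVP//B3LYP-D3(BJ)/def2-SVP in the gas phase of the meta path lies 1.1 kcal/mol above that of the ortho path.

For the products, the reaction energy in electronic energy between the separate, relaxed molecules of the two sides at ωB97M-V/def2-TZVP//B3LYP-D3(BJ)/def2-SVP in the gas phase on the ortho path, -65.7 kcal/mol, and that on the meta path, -64.9 kcal/mol, are about the same.

Beside these stands a second pair of barriers: the barrier in electronic energy above the separated molecules at B3LYP-D3(BJ)/def2-SVP in the gas phase on the ortho path, 8.8 kcal/mol, is lower than that on the meta path, 12.7 kcal/mol.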